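I start with the drawing. The azide `COc1ccc([N:6]=[N+:8]=[N-:1])cc1` has its chain N6, N8, N1, with N1 at the free end. N6 carries the aryl ring, and that ring has a methoxy group para to N6. The alkyne `C[C:7]#[C:3]Br` has two reacting carbons: C7 bears a methyl group and C3 bears a bromine. Two bonds form: N6-C7 and N1-C3. The product `COc1ccc(-n2nnc(Br)c2C)cc1` holds a five-membered ring of three nitrogens and two carbons.

That is the step. Now my questions. How high is its barrier? Is there one number for that, or several? What happens to the number when I change the kind of energy? And from where do I count?

I need a convention before any energy, and I settle it now: barriers are counted from the separated molecules; unless something else is named they are given in electronic energy, in the gas phase, at ωB97M-V/def2-TZVP//B3LYP-D3(BJ)/def2-SVP. The saddle point of the step has a barrier in electronic energy above the separated molecules at ωB97M-V/def2-TZVP//B3LYP-D3(BJ)/def2-SVP in the gas phase that comes to 20.9 kcal/mol.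

I go through the kinds of energy one at a time. The next kind gives the step a barrier in electronic energy with zero-point energy above the separated molecules at ωB97M-V/def2-TZVP//B3LYP-D3(BJ)/def2-SVP in the gas phase that comes to 21.5 kcal/mol. Then enthalpy. The calculation yields a barrier in enthalpy above the separated molecules at ωB97M-V/def2-TZVP//B3LYP-D3(BJ)/def2-SVP in the gas phase that comes to 21.2 kcal/mol.

Now free energy. Going from electronic energy to free energy (harmonic, 1 atm) at B3LYP-D3(BJ)/def2-SVP in the gas phase raises the barrier, counted from the separated molecules, by 12.0 kcal/mol. At the main level I note a barrier in free energy (harmonic, 1 atm) above the separated molecules at ωB97M-V/def2-TZVP//B3LYP-D3(BJ)/def2-SVP in the gas phase that comes to 32.9 kcal/mol.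

The low modes are next. The treatment after Grimme places each vibration's entropy between that of a harmonic oscillator and that of a free rotor, the softer the vibration the closer to the rotor, and it leaves zero-point energy and enthalpy harmonic. With that treatment the step has a barrier in free energy (low modes after Grimme, 1 atm) above the separated molecules at ωB97M-V/def2-TZVP//B3LYP-D3(BJ)/def2-SVP in the gas phase that comes to 34.0 kcal/mol.

The standard state is the last thing I change. The harmonic treatment now gives a barrier in free energy (harmonic, 1 M) above the separated molecules at ωB97M-V/def2-TZVP//B3LYP-D3(BJ)/def2-SVP in the gas phase that comes to 31.0 kcal/mol. With the low modes after Grimme I write a barrier in free energy (low modes after Grimme, 1 M) above the separated molecules at ωB97M-V/def2-TZVP//B3LYP-D3(BJ)/def2-SVP in the gas phase that comes to 32.1 kcal/mol.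

On to the starting point. The two partners also form a complex, and that complex is a zero of its own. Counting from it, I get a barrier in electronic energy above the complex of the two partners at ωB97M-V/def2-TZVP//B3LYP-D3(BJ)/def2-SVP in the gas phase that comes to 26.0 kcal/mol. The free-energy count from the same zero has a barrier in free energy (harmonic, 1 M) above the complex of the two partners at ωB97M-V/def2-TZVP//B3LYP-D3(BJ)/def2-SVP in the gas phase that comes to 28.2 kcal/mol.

How far apart do the two zeros lie? Counted from the complex of the two partners the barrier in electronic energy at B3LYP-D3(BJ)/def2-SVP in the gas phase is 6.4 kcal/mol higher than counted from the separated molecules. Keep basis-set superposition in mind: with a double-zeta basis, partners that sit close use each other's basis functions, so the complex and the saddle point both come out a few kcal/mol too low relative to the separated molecules.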